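Two bonds have to be made in `Cc1ccc([N:5]=[N+:4]=[N-:6])cc1.COC(=O)C[C:3]#[CH:7]>>COC(=O)C[c:3]1[n:6][n:4][n:5](-c2ccc(C)cc2)[cH:7]1`: N5-C7 and N6-C3. None has to be broken outright; C7-C3 and N4-N6 stand in the drawn product as bonds of the new ring. The step drawn here, read from left to right, is a 1,3-dipolar cycloaddition of an azide to an alkyne.

Which atom goes to which? N5 is the azide nitrogen that carries the benzene ring with its methyl group, and N6 is the terminal nitrogen of the chain. C7 is the alkyne carbon that carries hydrogen, and C3 is the alkyne carbon that carries the methylene group with the ester group on it. The drawing pairs N5 with C7 and N6 with C3. The product is drawn with a five-membered ring of three nitrogens and two carbons, with the benzene ring on one nitrogen and the methylene arm on one carbon.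

What the structures leave open is the height of the saddle point between the two sides. The saddle point and the minima on both sides were optimised at B3LYP-D3(BJ)/def2-SVP in the gas phase, and every other level named in this text is a single point on those geometries. How high is the barrier at the level of the geometries? What does each other level give? And how far does each of those numbers lie from the first one?

Here the level is B3LYP-D3(BJ)/def2-SVP in the gas phase, energies are told in electronic energy and a barrier is measured from the separated molecules, save where something else is named. For this step the calculation finds a barrier of 14.3 kcal/mol at B3LYP-D3(BJ)/def2-SVP in the gas phase, in electronic energy, above the separated molecules.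

The first of the other levels keeps the same name of method and takes another basis set, and there the calculation has a barrier of 17.5 kcal/mol at B3LYP-D3(BJ)/def2-TZVP//B3LYP-D3(BJ)/def2-SVP in the gas phase, in electronic energy, above the separated molecules. A further single point, with a third basis set, gives a barrier of 18.3 kcal/mol at B3LYP/6-31G(d)//B3LYP-D3(BJ)/def2-SVP in the gas phase, in electronic energy, above the separated molecules. The last level brings a different functional and its own basis set, and it comes to a barrier of 19.8 kcal/mol at ωB97X-D/6-311+G(d,p)//B3LYP-D3(BJ)/def2-SVP in the gas phase, in electronic energy, above the separated molecules.

What lies between the two sides of the drawn reaction, the two reactants and the ring? The starting entry is a -74.7 kcal/mol reaction energy at B3LYP-D3(BJ)/def2-SVP in the gas phase, in electronic energy, between the separate, relaxed molecules of the two sides. With the second basis set comes a -66.9 kcal/mol reaction energy at B3LYP-D3(BJ)/def2-TZVP//B3LYP-D3(BJ)/def2-SVP in the gas phase, in electronic energy, between the separate, relaxed molecules of the two sides. The next level gives a -70.6 kcal/mol reaction energy at B3LYP/6-31G(d)//B3LYP-D3(BJ)/def2-SVP in the gas phase, in electronic energy, between the separate, relaxed molecules of the two sides. The different functional brings a -75.7 kcal/mol reaction energy at ωB97X-D/6-311+G(d,p)//B3LYP-D3(BJ)/def2-SVP in the gas phase, in electronic energy, between the separate, relaxed molecules of the two sides.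

How far does each barrier lie from the one at the level of the geometries? Taking the levels in the same order, in electronic energy in the gas phase, the change from B3LYP-D3(BJ)/def2-SVP to B3LYP-D3(BJ)/def2-TZVP//B3LYP-D3(BJ)/def2-SVP raises the barrier, counted from the separated molecules, by 3.2 kcal/mol. Next, in electronic energy in the gas phase, the change from B3LYP-D3(BJ)/def2-SVP to B3LYP/6-31G(d)//B3LYP-D3(BJ)/def2-SVP raises the barrier, counted from the separated molecules, by 4.0 kcal/mol. Finally, in electronic energy in the gas phase, the change from B3LYP-D3(BJ)/def2-SVP to ωB97X-D/6-311+G(d,p)//B3LYP-D3(BJ)/def2-SVP raises the barrier, counted from the separated molecules, by 5.5 kcal/mol.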